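Look at the two dienes as drawn. In `CO/[CH:3]=[CH:5]/[CH:9]=[CH:2]/C` the end carbon C3 carries a methoxy group and the other end carbon, C2, carries a methyl group. In `C/[CH:2]=[CH:9]/[CH:5]=[CH:3]/CO` the methyl group on C2 is still there, and C3 carries a hydroxymethyl group instead. The dienophile in both reactions is `O=C/[CH:7]=[CH:6]/Cl`, with the aldehyde group on C7 and the chlorine on C6. Two new bonds form, C2-C6 and C3-C7. Meanwhile C9-C5 rises to a double bond, and C2-C9, C5-C3 and C6-C7 each drop to a single bond. At the transition state the reacting atoms form a ring of six atoms, and in both reactions the approach is endo, with the aldehyde carbonyl group s-cis to the C6-C7 double bond.

The change sits right on C3, an atom that gains a bond. The oxygen stands directly on C3 in the methoxy member, and one saturated carbon stands between that oxygen and C3 in the hydroxymethyl member.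

From the structures, the forecaster reasoned that the comparison would come down to how strong a donor each group is. The forecaster expected a methoxy group on C3 to feed its oxygen lone pair straight into the diene. A hydroxymethyl group should give only weak help because a saturated carbon insulates its oxygen. The forecaster thought the hydroxyl might reach toward the aldehyde oxygen and recover part of the difference. It judged that this would trim the gap and leave its direction alone. The forecaster expected the methoxy member to have the lower barrier, and it guessed how wide the gap would be.

Energies are given in electronic energy at ωB97M-V/def2-TZVP//B3LYP-D3(BJ)/def2-SVP in the gas phase, unless something else is named, and a barrier is counted from the separated molecules. The blind forecast that the methoxy member would have the lower barrier holds: the barrier in electronic energy above the separated molecules at ωB97M-V/def2-TZVP//B3LYP-D3(BJ)/def2-SVP in the gas phase for the methoxy member, 14.9 kcal/mol, is lower than that for the hydroxymethyl member, 16.5 kcal/mol. On the size of the gap, the blind forecast of 3.0 kcal/mol for the gap by which the methoxy member would lie below the other, both barriers taken in electronic energy above the separated molecules at ωB97M-V/def2-TZVP//B3LYP-D3(BJ)/def2-SVP in the gas phase, came out 1.4 kcal/mol too large, which counts as a hit. Going from the methoxy group to the hydroxymethyl group on C3, the barrier in electronic energy above the separated molecules at ωB97M-V/def2-TZVP//B3LYP-D3(BJ)/def2-SVP in the gas phase of the hydroxymethyl member lies 1.6 kcal/mol above that of the methoxy member.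

Now to the two transition states, where charges are IAO charges and bond orders are Wiberg bond orders in the IAO basis, at B3LYP-D3(BJ)/def2-SVP. The group sits on C3. The bond to look at next is C3-C7, the one that forms at that carbon. C3-C7 at the transition state of the methoxy member, 2.57 Å, is longer than that bond at the transition state of the hydroxymethyl member, 2.44 Å. At the methyl end of the diene the other new bond is C2-C6. C2-C6 at the transition state of the hydroxymethyl member, 2.09 Å, is longer than that bond at the transition state of the methoxy member, 2.02 Å.

Each member's two bonds can now be read against each other. At the transition state of the methoxy member, C2-C6 is further along than C3-C7. C2-C6 is further along than C3-C7 at the transition state of the hydroxymethyl member. As for the place on the path, the transition state is early in both members.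

Now the charges on the two atoms of the bond at the changed end. The charge on C3 at the transition state of the methoxy member, 0.11 e, is more positive than that at the transition state of the hydroxymethyl member, -0.11 e. At the aldehyde carbon's neighbour, C7, the charge on C7 at the transition state of the hydroxymethyl member, -0.21 e, is more positive than that at the transition state of the methoxy member, -0.24 e. At the other new bond, the two members are about the same in the charge on C2 and the charge on C6, all at the transition state.

The step ends in the six-membered rings of `CO[C@@H]1C=C[C@H](C)[C@@H](Cl)[C@@H]1C=O` and `C[C@H]1C=C[C@@H](CO)[C@@H](C=O)[C@@H]1Cl`. The reaction energy in electronic energy between the separate, relaxed molecules of the two sides at ωB97M-V/def2-TZVP//B3LYP-D3(BJ)/def2-SVP in the gas phase for the methoxy member, -41.4 kcal/mol, is higher than that for the hydroxymethyl member, -43.4 kcal/mol.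

Does the C2-C6 distance at the transition state go along with the barrier here?

In this pair the lower barrier in electronic energy above the separated molecules at ωB97M-V/def2-TZVP//B3LYP-D3(BJ)/def2-SVP in the gas phase goes with the shorter C2-C6 distance at the transition state.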